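In the cyclopropane `C[CH:9]1C/[C:2]1=N\O`, the reacting carbons are ring neighbours: C2 bears an exocyclic oxime group, and C9 bears a methyl group and one hydrogen. The third ring atom is an unlabelled methylene carbon joined to both of them. The partner `[NH:8]=[C:1]=O` is isocyanic acid, in which C1 stands between the oxygen and N8 and is double-bonded to both, while N8 carries one hydrogen. The step is drawn as `C[CH:9]1C/[C:2]1=N\O.O=[C:1]=[NH:8]>>C[CH:9]1C/[C:2](=N\O)[NH:8][C:1]1=O`. The class of this step gathers steps that start from two molecules, drawn from a public data set and recomputed at one level, in each of which, as here, a carbon-carbon bond forms, a carbon-nitrogen bond forms, a carbon-carbon bond breaks and a carbon-nitrogen double bond becomes a single bond. The class takes in which changing bonds share an atom and leaves out all else in a structure; in size the members go up to 10 non-hydrogen atoms.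

The bond that breaks is the ring bond C9-C2, which opens the cyclopropane between the methyl-bearing carbon and the oxime carbon. Two new bonds link the molecules: C9-C1 forms at the central carbon of the partner, and N8-C2 forms at the oxime carbon. N8-C1 drops to a single bond. At the saddle point, C9, C1, N8 and C2 form a ring of four atoms. The product `C[CH:9]1C/[C:2](=N\O)[NH:8][C:1]1=O` has a new five-membered ring, in which the methylene carbon lies between C9 and C2, and C1 and N8 form an amide unit, with the carbonyl oxygen on C1 and the hydrogen on N8.

Measured from the separated molecules, the two barriers share one level, B3LYP-D3(BJ)/def2-SVP, which also gave geometries and harmonic frequencies; each gas counts as ideal, 1 atm, 298.15 K; in this class two molecules meet at the saddle point. A free energy of activation holds more than the electronic barrier: the changes in zero-point energy and thermal enthalpy, and the entropy change times minus the temperature. This step's barrier is 58.4 kcal/mol in electronic energy and 71.4 kcal/mol in free energy: a correction of +13.0 kcal/mol. Two molecules become one unit at the saddle point, so free motion turns into vibration: the entropy term alone comes to +12.5 kcal/mol. +13.5 kcal/mol is the median correction over 41 of the class's steps, and +12.0 kcal/mol to +14.2 kcal/mol holds four in five of them; the step told here lies inside that range. An estimate for a further step of the class: its electronic barrier and 13.5 kcal/mol on top, give or take 1.5 kcal/mol; at least four counted steps in five bear that out. On this step the rule predicts 71.9 kcal/mol, the calculation finds 71.4 kcal/mol, 0.5 kcal/mol away, inside the margin.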